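`[H]/N=[C:4](\N)[N:6](O)CC.[CH4:8]`

Student: What happens when methane meets the carbon C4 of this molecule, and how high is the barrier?

Tutor: Start from the ring of the reacting atoms, which at the saddle point has four members, C4, N6, H8 and C8, all but the hydrogen labelled in this reaction: `[H]/N=[C:4](\N)[N:6](O)CC.[CH4:8]>>[H]/N=[C:4](\N)[CH3:8].CC[NH:6]O`. The steps of one class all share one pattern of changing bonds between the same elements; in this step a carbon-carbon bond forms, a hydrogen-nitrogen bond forms, a carbon-hydrogen bond breaks and a carbon-nitrogen bond breaks; the members are steps that start from two molecules, taken from a public data set and computed anew. The sorting looks at the changing bonds and at which of them share an atom, at nothing beyond in the molecules; the members hold up to 10 non-hydrogen atoms.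

Take the molecules one at a time. The first reactant, `[H]/N=[C:4](\N)[N:6](O)CC`, has a carbon, C4, that carries three nitrogens: a doubly bonded nitrogen with its hydrogen, an amino nitrogen, and N6 by a single bond. N6 has three single bonds, to C4, to the oxygen of a hydroxyl group and to an ethyl group. The second reactant, `[CH4:8]`, is methane, with C8 as its carbon and H8 as the one of its four hydrogens that takes part. Neither reactant carries a formal charge as drawn.

In this one step the N6-C4 bond breaks and the H8-C8 bond breaks. The C8-C4 bond forms and the N6-H8 bond forms. In `[H]/N=[C:4](/[CH3:8])N`, C4 now bears the methyl group of C8 in place of N6, and in `CC[NH:6]O`, N6 now bears the former H8 in place of C4.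

The two barriers told here count from the separated molecules; in this class two molecules meet at the saddle point; all at B3LYP-D3(BJ)/def2-SVP in the gas phase, the geometries and harmonic frequencies too. The zero-point energy is the vibrational energy left at absolute zero; the saddle point's share less the starting point's is added to the electronic barrier. This step's barrier is 77.1 kcal/mol in electronic energy and 76.9 kcal/mol with zero-point energy: a correction of -0.2 kcal/mol. 130 steps counted for the class: a median correction of -1.6 kcal/mol, four in five between -2.6 kcal/mol and -0.4 kcal/mol; this step's correction lies over that range. On a further step of the class take 1.6 kcal/mol off the electronic barrier and keep a margin of 1.2 kcal/mol: that held in at least four of five counted steps. Here: 77.1 kcal/mol less 1.6 kcal/mol leaves 75.5 kcal/mol, against 76.9 kcal/mol computed: 1.4 kcal/mol apart, outside the margin.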